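`[CH3:5][OH:8].COC[C:3](c1ccc(F)cc1)=[O:2]`

The ketone `COC[C:3](=[O:2])c1ccc(F)cc1` has its carbonyl carbon C3 flanked by a para-fluorophenyl ring and a methoxymethyl group, while C5 of methanol, `[CH3:5][OH:8]`, bears three hydrogens and the hydroxyl oxygen O8. The reaction as drawn is `[CH3:5][OH:8].COC[C:3](c1ccc(F)cc1)=[O:2]>>[CH2:5]=[O:8].COC[C@H:3](c1ccc(F)cc1)[OH:2]`. The step drawn here, read from left to right, is an uncatalysed transfer of two hydrogens from an alcohol to a carbonyl group. On the methanol side, H5 is one of the hydrogens on C5 and H8 is the hydroxyl hydrogen on O8; on the ketone side, O2 is the carbonyl oxygen on C3. H5 passes from C5 to C3: H5-C5 breaks and H5-C3 forms. H8 passes from O8 to O2: O8-H8 breaks and H8-O2 forms. C5-O8 rises to a double bond, which gives formaldehyde, `[CH2:5]=[O:8]`. C3-O2 drops to a single bond, which gives the alcohol `COC[C@@H:3]([OH:2])c1ccc(F)cc1`. In this alcohol, C3 is bonded to four different groups: the former H5, the hydroxyl group of O2 and the former H8, the para-fluorophenyl ring and the methoxymethyl group. It is drawn with one defined configuration. Every barrier here is an electronic energy at B3LYP-D3(BJ)/def2-SVP; a solvent model enters by single points alone, on the geometries optimised in the gas phase; each barrier stands above the separated molecules. This step's barrier is 25.4 kcal/mol in a conductor-like polarizable continuum model of acetonitrile and 24.7 kcal/mol in the SMD (solvation model based on density) continuum model of acetonitrile: the change of model shifts the barrier by -0.7 kcal/mol. Across the 249 steps counted in this class, eight of ten shifts lie from -1.0 kcal/mol to -0.5 kcal/mol, around a median of -0.8 kcal/mol; this step is one of the counted; it lies within that span. If a further step of this class is in question, take 0.8 kcal/mol off its barrier in the conductor-like model of acetonitrile to estimate the one in the SMD model of acetonitrile, the margin being 0.3 kcal/mol (so far does the span reach from its median); the margin is as wide as the shift scatters in the class and says nothing of a model's accuracy. For the step at hand, 25.4 kcal/mol less 0.8 kcal/mol gives 24.6 kcal/mol, and the calculation in the SMD model of acetonitrile has 24.7 kcal/mol, and that leaves 0.1 kcal/mol, inside the margin; without the 0.8 kcal/mol of the rule the gap is 0.7 kcal/mol. On the same geometries the more reliable ωB97M-V/def2-TZVP puts this step's gas-phase barrier 8.8 kcal/mol higher than B3LYP-D3(BJ)/def2-SVP does.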